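`N[C:8](N)=[C:6](N)C[C:2](=O)[OH:4]`

C2-C6 and C8-O4 have to be made, C2-O4 has to be broken and C8-C6 has to give up its double bond in `N[C:8](N)=[C:6](N)C[C:2](=O)[OH:4]>>N[C:8](N)([OH:4])[C:6]1(N)C[C:2]1=O`.

The steps of one class all share one pattern of changing bonds between the same elements; in this step a carbon-carbon bond forms, a carbon-oxygen bond forms, a carbon-oxygen bond breaks and a carbon-carbon double bond becomes a single bond; the members are steps that start from one molecule, taken from a public data set and computed anew. Membership goes by the changing bonds and by which of them share an atom, not by what else the molecule bears; the largest member has 10 non-hydrogen atoms.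

What is the starting molecule? It is an open chain of four carbon atoms that ends in a carboxylic acid. C2 is the acid carbon, bearing the carbonyl oxygen and the hydroxyl oxygen O4, and a methylene group links it to C6. C6 bears one amino group and is double-bonded to C8, which bears two amino groups.

Where do the reacting atoms stand in that chain? C2 and C6 are joined through the methylene group, and O4 and C8 sit at the two ends of the chain.

What do the reacting atoms form on the way? At the saddle point, C2, O4, C8 and C6 form a ring of four atoms.

What is new in the product? C2-C6 closes a three-membered ring of C2, C6 and the methylene carbon, and C2 is now a ketone carbon in that ring. C6 bears its amino group and C8 as a substituent. C8 now bears the hydroxyl group through O4, beside its two amino groups.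

Barriers from the minimum at the reactant end of the path, in electronic energy, in the gas phase, on geometries optimised at B3LYP-D3(BJ)/def2-SVP.

Between B3LYP/def2-SVP and B3LYP-D3(BJ)/def2-SVP this step's barrier moves by -1.3 kcal/mol: from 68.7 kcal/mol to 67.4 kcal/mol. Of its class 125 steps are computed alike: for them that move has a median of -0.6 kcal/mol, and eight of ten lie between -1.5 kcal/mol and +0.1 kcal/mol: this step lies inside that span. The class's median move, -0.6 kcal/mol, is smaller than the allowance, so it is the allowance that counts; for a next step of this class computed alike, add the class's median to its barrier at B3LYP/def2-SVP and allow 0.9 kcal/mol either way for the barrier at B3LYP-D3(BJ)/def2-SVP: eight of ten or more of the counted steps lay inside. Taken as it is, this step's barrier at B3LYP/def2-SVP misses the one at B3LYP-D3(BJ)/def2-SVP by 1.3 kcal/mol; once the median is added the distance is 0.7 kcal/mol (the sum: 68.1 kcal/mol): within the allowance. This step is one of the 125 steps counted.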